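`COC(=O)c1ccc([C@H:8]2[CH:5]=[CH:7][CH2:9][O:1][S@@:4]2=O)cc1`

Note to self, groups first, as drawn: C8 bears a hydrogen and a benzene ring with a methyl ester group para to it, C9 is a methylene end bonded to O1, and S4 bears a doubly bonded oxygen, all in `COC(=O)c1ccc([C@H:8]2[CH:5]=[CH:7][CH2:9][O:1][S@@:4]2=O)cc1>>COC(=O)c1ccc(/[CH:8]=[CH:5]\[CH:7]=[CH2:9])cc1.O=[S:4]=[O:1]`. As drawn, from left to right, this step is a retro-hetero-Diels-Alder loss of sulfur dioxide from a sultine to a diene. The left side is one molecule, built on a six-membered ring that runs C8, C5, C7, C9, O1, S4 and back to C8. Sulfur S4 sits in that ring between C8 and O1. C5 and C7 each carry one hydrogen and share the ring's carbon-carbon double bond. C8 and S4 are both stereocentres as drawn. The right side is two separate molecules. One is the open-chain diene `[CH2:9]=[CH:7]/[CH:5]=[CH:8]\c1ccc(C(=O)OC)cc1`, its four chain carbons in the order C8, C5, C7, C9, with the aryl ring at the C8 end and the methylene end at C9. The aryl ring and C7 stand cis across C8-C5 as drawn. The other is sulfur dioxide, `O=[S:4]=[O:1]`, made up of S4, O1 and the doubly bonded oxygen of the sultine. Two bonds are gone on the product side: C8-S4 and C9-O1. C8-C5 rises to a double bond, C7-C9 rises to a double bond, and C5-C7 drops to a single bond. O1-S4 rises to a double bond. The right side has no stereocentre. Reaction energies are differences between the separate, relaxed molecules of the two sides; the geometries come from B3LYP-D3(BJ)/def2-SVP and stay the same at both levels; all energies are electronic energies in the gas phase. At B3LYP/def2-SVP this step's reaction energy is 5.8 kcal/mol; at B3LYP-D3(BJ)/def2-SVP it is 14.1 kcal/mol: the reaction energy shifts by +8.3 kcal/mol. For this class (326 counted steps), the median shift is +7.7 kcal/mol, with eight of ten between +6.0 kcal/mol and +8.9 kcal/mol; among those counted, this step lies inside that span. For a further step of this class, add 7.7 kcal/mol to its reaction energy at B3LYP/def2-SVP to estimate the one at B3LYP-D3(BJ)/def2-SVP, allowing 1.7 kcal/mol, as far as that span reaches from the median; that margin is on the change of level alone. This step by the rule: 5.8 kcal/mol plus 7.7 kcal/mol comes to 13.5 kcal/mol, where B3LYP-D3(BJ)/def2-SVP gives 14.1 kcal/mol, a gap of 0.6 kcal/mol, inside the margin. The def2-SVP basis is too small for the bonds of oxidised sulfur. For steps of this kind the more reliable ωB97M-V/def2-TZVP puts the reaction energy about 6 kcal/mol lower than B3LYP-D3(BJ)/def2-SVP does, which would make it about +8 kcal/mol for this step.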